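The forecaster could see the two drawn structures, the list of bonds that change, and the method to be used. It could see no energy and no geometry. The starting material `CC1=N[NH:9][CH2:2][C:1](C)=C1` is a six-membered ring with two neighbouring nitrogen atoms. C2 is the ring methylene carbon, bonded to N9 on one side and to C1 on the other. C1 carries a methyl group and is part of a ring double bond. The product `[H]/[C-:2]=[NH+:9]/N=C(C)\C=[CH:1]\C` is an open chain. C2-C1 breaks, which opens the ring. C2-H2 breaks and C1-H2 forms, so one hydrogen moves from the methylene carbon to its direct neighbour. In the product as drawn, C2 keeps one hydrogen and N9 as its only partners, with a formal negative charge on C2 and a formal positive charge on N9.

From this the forecaster reasoned that the hydrogen shift between two directly bonded carbons, coupled to cleavage of the bond between them, should be an awkward and costly motion. It reasoned that a charge-separated product with nothing around it to steady the charges should lie high above the neutral ring. The forecaster concluded that the barrier would be very large, of the kind expected for unassisted carbon-carbon cleavage combined with hydrogen migration. The forecaster inferred that the transition state should look like the product, and it therefore expected a late one. In the forecaster's view the ring bond should be almost severed at that point, and the bond from the methylene carbon to the moving hydrogen should be clearly stretched while still within bonding reach.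

Now the geometry of the saddle point, starting with the ring bond. The optimised structures have C2-C1 measuring 1.51 Å at the reactant end of the path and C2-C1 measuring 2.50 Å at the transition state. On this distance, the forecast of 2.25 Å for C2-C1 is 0.25 Å shorter than the calculated value. The hydrogen comes next. Its old bond is C2-H2 measuring 1.12 Å at the reactant end of the path, and then C2-H2 measuring 1.17 Å at the transition state. The forecast of 1.35 Å for C2-H2 is 0.18 Å longer than the calculated value. The new bond to the hydrogen is C1-H2 measuring 1.59 Å, against C1-H2 measuring 1.10 Å at the product end of the path.

Lengths say where the atoms are; bond orders say how much bonding is left. For these, the bond orders are of Wiberg's kind, in the IAO basis and the charges are IAO charges, at B3LYP-D3(BJ)/def2-SVP. By that count, C2-C1 has made 66% of its change in bond order at the transition state, while C2-H2 has made 25% of its change in bond order. The bond to nitrogen takes part as well: the calculation finds C2-N9 with a bond order of 1.48. Over the whole set, on average the three forming and breaking bonds stand at 39% of their change in bond order. As to where the saddle point sits on the path, the blind forecast that the transition state would be late does not hold: the saddle point is early.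

What remains is the cost of getting there. For the energies, what follows is electronic energy at ωB97M-V/def2-TZVP on geometries from B3LYP-D3(BJ)/def2-SVP in the gas phase wherever nothing else is named, with each barrier counted from the minimum at the reactant end of the path. The open chain stands above the ring, with a reaction energy in electronic energy between the minima at the two ends of the path at ωB97M-V/def2-TZVP//B3LYP-D3(BJ)/def2-SVP in the gas phase that comes to 61.8 kcal/mol. The climb to the saddle point comes out as a barrier in electronic energy above the minimum at the reactant end of the path at ωB97M-V/def2-TZVP//B3LYP-D3(BJ)/def2-SVP in the gas phase that comes to 90.0 kcal/mol. Set against that figure, the blind forecast of 72.0 kcal/mol for the barrier in electronic energy above the minimum at the reactant end of the path at ωB97M-V/def2-TZVP//B3LYP-D3(BJ)/def2-SVP in the gas phase lies 18.0 kcal/mol under the calculated value.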